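`c1ccc([C:7](=[O:8])[N-:6][N+:1]#[C:3]c2ccccn2)cc1`

Study notes, working outward from the drawing. One end of the reacting chain carries a benzoyl group, with a phenyl ring on the carbonyl carbon C7. The other end carries a pyridine ring, bonded to C3 through the ring carbon next to its ring nitrogen. The whole step as drawn: `c1ccc([C:7](=[O:8])[N-:6][N+:1]#[C:3]c2ccccn2)cc1>>c1ccc(-[c:7]2[o:8][c:3](-c3ccccn3)[n:1][n:6]2)cc1`. The step drawn here, read from left to right, is a ring closure of an N-acyl nitrile imine to a 1,3,4-oxadiazole.

The reactant is one open-chain molecule, and the atoms to watch form a row of five: O8, C7, N6, N1, C3. O8 is the carbonyl oxygen, double-bonded to C7 and bonded to nothing else. C7 also holds the phenyl ring and N6. N6 carries a formal minus charge and is bonded to N1. N1 carries a formal plus charge and has a triple bond to C3. C3 has the pyridine ring as its one other substituent. The two formal charges sit on neighbouring nitrogens, and the molecule as a whole is neutral. None of the five atoms in the row carries a hydrogen.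

The one bond that forms is C3-O8, and it joins the two ends of the row. Nothing in the drawing breaks. The remaining changes are changes of bond order. N6-C7 is a single bond in the reactant and gains double-bond character. C3-N1 starts as a triple bond and C7-O8 as a double bond, and both end up as bonds inside the new ring.

The product has a new five-membered ring, closed through O8, which now links C3 and C7. The formal charges are gone, C7 bears the phenyl ring and C3 bears the pyridine ring.

In this class one molecule passes through the saddle point; level, geometries and harmonic frequencies: B3LYP-D3(BJ)/def2-SVP; an ideal gas, 298.15 K, 1 atm; barriers count from the reactant at its lowest located minimum. Added here are the changes in zero-point energy and thermal enthalpy and the entropy term, which is minus the temperature times the change in entropy. A correction of +0.8 kcal/mol leads from 6.8 kcal/mol in electronic energy to 7.6 kcal/mol in free energy. One molecule keeps its translation and nearly all its rotation: the entropy term alone comes to +1.8 kcal/mol. 97 reactions of the class are counted: their median correction is +0.8 kcal/mol, and four of five run from +0.4 kcal/mol to +1.4 kcal/mol; here it lies inside that range. Adding 0.8 kcal/mol to the electronic barrier of each of these reactions gave the one in free energy to within 0.6 kcal/mol in at least four cases in five: the margin to keep. For this reaction the sum is 7.6 kcal/mol, the computed barrier 7.6 kcal/mol: a gap of 0.0 kcal/mol, inside the margin.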